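How high is the barrier when a ring has to swing past the ring it is attached to? Start from the drawings, for they set out the whole problem before any energy appears. In each the step is the passage of two linked aromatic rings through a common plane. At every axis you do the same job: you read the pair of atoms on the fused side, then the pair on the benzene side, and you see which meets which. Behind the energies and geometries stands OrbMol v2 (a neural network potential).

Look first at molecule A, `O=[c:6]1n(c2[c:4]([n:2]1-[c:8]1[cH:3]ccc[c:5]1F)[cH:1]ccc2F)[C@H](CCNC)c1ccccc1`. N2 sits in a fused ring system with a fluorine on its benzene ring, the other ring nitrogen carries a chain with a phenyl group and a methylamino end, and N2-C8 ties the system to a separate benzene ring. Next to the axis of molecule A, C4 belongs to a fused ring, C6 bears a carbonyl oxygen, C5 bears a fluorine and C3 bears a hydrogen. What happens on the way round? Going through the plane brings C4 of molecule A past C3 and C6 past C5. Where C4 of molecule A passes C3, H1···H3 closes to 1.75 Å in the transition structure. In the first minimum the angle between the two ring planes of molecule A is about 60°, at the transition state 5°, in the second minimum about 60°.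

Now take molecule B, `C(=C)Cn1c2[c:9]([n:15](-[c:12]3[cH:11]ccc[c:13]3F)[c:10]1=O)[n:16]ccc2`. Its fused system contains a pyridine ring, with N16-C9 at the junction side, and an allyl group sits on the other ring nitrogen, while N15-C12 again leads out to a separate benzene ring. Around N15-C12 of molecule B, C10 bears a carbonyl oxygen, C9 belongs to a fused ring, C11 bears a hydrogen and C13 bears a fluorine. In the flat form of molecule B C9 lines up with C11, and C10 with C13. Where C9 of molecule B passes C11, the nearest approach is N16···H11 at 2.01 Å. At the transition state the twist of one ring against the other of molecule B comes to 0°; it is about 60° in the first minimum and about 60° in the second minimum.

Last comes molecule C, `CCCCc1[c:24]([n:19](-[c:18]2[cH:23]cc(F)c[c:17]2F)[c:20]2[n:21]cccc2c1O)=O`. Here N19 belongs to a ring carrying a butyl chain and a hydroxyl group, that ring is fused to a pyridine ring through C20, with N21-C20 in place, and N19-C18 leads to a benzene ring with a pair of fluorines. Next to the axis of molecule C, C20 belongs to a fused ring, C24 bears a carbonyl oxygen, C17 bears a fluorine and C23 bears a hydrogen. At the saddle point C20 of molecule C faces C23 and C24 faces C17. On the edge where C20 of molecule C faces C23, the closest contact at the transition state is N21···H23 at 2.17 Å. The twist about N19-C18 of molecule C goes from about 85° in the first minimum to 11° at the saddle and to about 80° in the second minimum.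

How do the barriers rank? You have the geometry in hand, and the energies need a word of origin first. The potential was trained to match ωB97M-V in def2-TZVPD. Now set your reference. Counting starts at the starting minimum, in gas-phase electronic energy. The path demands a climb of 18.6 kcal/mol to the saddle point for molecule A, and beside it you find a saddle point 13.0 kcal/mol above the start for molecule B. The last turn costs a climb of 25.8 kcal/mol to the saddle point for molecule C. Each barrier comes from one starting conformer only. And where does each turn end?

The end of molecule A lies at 0.5 kcal/mol against the start, which counts as level. The end minus the start of molecule B is 0.1 kcal/mol, too little to call one the lower. The end of molecule C lies at 0.1 kcal/mol against the start, which counts as level. A single way over the top was located per molecule, and others may exist. Now put the numbers in line. The barriers rise in the order molecule B, molecule A, molecule C. What does that order tell you about the axis? These are different molecules, so a gap in barrier need not come from the axis alone.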